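`Br[C:6]#[N+:4][O-:2].CC(=O)/[CH:8]=[CH:5]/N(C)C`

Two bonds have to be made: C6-C5 forms, and O2-C8 forms. No bond is cut outright. The two partners are `Br[C:6]#[N+:4][O-:2]` and `CC(=O)/[CH:8]=[CH:5]/N(C)C`, and what they give is `CC(=O)[C@H:8]1[O:2][N:4]=[C:6](Br)[C@@H:5]1N(C)C`.

What do the drawn structures say about the atoms involved? In the molecule with the bromine, C6 carries that bromine and is joined by a triple bond to N4, which has a formal positive charge and holds O2, which has a formal negative charge. In the other molecule C5 and C8 share a double bond; C5 bears the dimethylamino group and C8 bears the acetyl group. The carbon end of the three-atom unit goes to C5, and the oxygen end goes to C8.

What happens to the bonds already present? C6-N4 drops to a double bond. C5-C8 drops to a single bond. The product ring holds O2, N4, C6, C5 and C8, five atoms as drawn, and the same five reacting atoms make up the ring of the transition state, with the acetyl carbonyl group turned s-cis to the reacting C5-C8 double bond.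

Three things are open. How many stages does the path have? Where on it does the transition state lie? How high is the barrier?

A word on the measures comes ahead of any of them: the bond orders are of Wiberg's kind, in the IAO basis and the charges are IAO charges. As for the energies, what follows is electronic energy at B3LYP-D3(BJ)/def2-SVP in the gas phase wherever nothing else is named, with each barrier counted from the complex of the two partners.

How many stages are there? The calculation finds that the path has a single stage.

What is there to look at on the way up? The two gaps, C6 to C5 and O2 to C8, and the bond order that each has collected, set beside the energy. At a point on the reactant side, 25% into the stretch of the path in which the bonds change, the electronic energy at B3LYP-D3(BJ)/def2-SVP in the gas phase stands at 16.4 kcal/mol above the complex of the two partners; C6-C5 is 2.29 Å long (bond order 0.22), O2-C8 is 2.36 Å long (0.16).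

Where is the top of the path? According to the computed path, the transition state comes at 35% of the stretch of the path in which the bonds change. In terms of the bonds, judged by how far the bond changes have come, the transition state is early.

How high is that top? The path's own level gives a barrier in electronic energy above the complex of the two partners at B3LYP-D3(BJ)/def2-SVP in the gas phase that comes to 17.1 kcal/mol. A single-point energy on the same geometries yields a barrier in electronic energy above the complex of the two partners at ωB97M-V/def2-TZVP//B3LYP-D3(BJ)/def2-SVP in the gas phase that comes to 20.8 kcal/mol.

At which points do the two new bonds reach the middle of their change? For the carbon-carbon bond, C6-C5 is half changed at 48% of the stretch of the path in which the bonds change. For the oxygen-carbon bond, O2-C8 is half changed at 55% of that stretch.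

What does the ring look like on the product side of the top? The same two distances and bond orders are the things to read, again with the energy relative to the complex. There, 76% into the stretch of the path in which the bonds change, the electronic energy at B3LYP-D3(BJ)/def2-SVP in the gas phase stands at 1.2 kcal/mol below the complex of the two partners; C6-C5 is 1.73 Å long (bond order 0.80), O2-C8 is 1.84 Å long (0.68).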